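`[CH:7]#[N+:2][CH2-:8].C[C:6](C(F)(F)F)=[CH2:4]>>C[C@:6]1(C(F)(F)F)[CH2:8][N:2]=[CH:7][CH2:4]1`

`[CH:7]#[N+:2][CH2-:8].C[C:6](C=O)=[CH2:4]>>C[C@:6]1(C=O)[CH2:8][N:2]=[CH:7][CH2:4]1`

As drawn, from left to right, either reaction is a 1,3-dipolar cycloaddition of a nitrile ylide to an alkene.

The two structures differ at a single position: the trifluoromethyl member carries a trifluoromethyl group on C6 of the alkene, and the formyl member carries a formyl group on that same atom. Everything else in the drawings is shared. One partner in both reactions is the nitrile ylide, a chain of three heavy atoms in which N2 stands between C7, which bears one hydrogen, and the methylene carbon C8; N2 carries the formal positive charge and C8 the formal negative one. The other partner is an alkene whose double bond C4-C6 joins the terminal methylene carbon C4 to C6, which also bears a methyl group. Two bonds form in each reaction: C7-C4 and C8-C6. As drawn, none breaks, N2-C7 drops from a triple to a double bond, and C4-C6 drops to a single bond. The varied group sits directly on a reacting atom, C6, which gains the new bond to C8. Each product is a five-membered ring with one carbon-nitrogen double bond. Its atoms run C6, C8, N2, C7, C4 and back to C6; there C6 holds the methyl group, the varied group and two ring bonds, and is drawn as a stereocentre.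

The energies at both levels rest on the geometries optimised at B3LYP-D3(BJ)/def2-SVP; the kind of energy and the medium stay the same throughout: electronic energy, in the gas phase; the two barriers have the same kind of zero: the separated molecules; a gap is called only where it is larger than 1.0 kcal/mol.

At M06-2X/def2-TZVP, the trifluoromethyl member has a barrier of 4.9 kcal/mol and the formyl member one of 2.4 kcal/mol; between the two lies a gap of 2.5 kcal/mol, the formyl member being the lower.

At ωB97M-V/def2-TZVP one finds a barrier of 5.0 kcal/mol for the trifluoromethyl member and of 2.7 kcal/mol for the formyl member: the formyl member has the lower barrier, by 2.3 kcal/mol.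

The trifluoromethyl member's barrier moves by +0.1 kcal/mol from M06-2X/def2-TZVP to ωB97M-V/def2-TZVP, the formyl member's by +0.3 kcal/mol: the gap (the formyl member's barrier less the trifluoromethyl member's) goes from -2.5 kcal/mol to -2.3 kcal/mol and so moves by 0.2 kcal/mol.

Across 72 counted pairs of 93 reactions in this class, by size, the median move is 0.3 kcal/mol for a barrier and 0.2 kcal/mol for a gap, and eight gaps of ten move by 0.4 kcal/mol or less; counted over the 62 pairs whose gap is called at M06-2X/def2-TZVP: the same order at ωB97M-V/def2-TZVP in 59, the other order in none, too close to call in 3; this pair is among those counted.

Should a further pair of this class come up, the gap at ωB97M-V/def2-TZVP is usually found within 0.4 kcal/mol of the gap at M06-2X/def2-TZVP; against a gap's 0.2 kcal/mol, a barrier's own median move is 0.3 kcal/mol: more, but not twice as much; how true either level is lies outside these numbers.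

Here the gap moves by 0.2 kcal/mol, which is within the allowance of 0.4 kcal/mol; and the order stands: the lower barrier is the formyl member's at M06-2X/def2-TZVP and at ωB97M-V/def2-TZVP.

How often such an estimate holds was counted on some computed cases of the class; for further cases it may hold less often.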